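How do the two ways of closing a ring between `C=C/[CH:7]=[N+:4](/C)[CH2-:2]` and `Br[C:6]#[CH:9]` compare, in their transition states and in their barriers?

Start with the groups as drawn. In the molecule with nitrogen, N4 carries a positive formal charge and a methyl group, and it stands between the two carbons that react. C7 is doubly bonded to N4 and bears a vinyl group and a hydrogen. C2 bears a negative formal charge and two hydrogens, with no other group on it. In the alkyne, C6 and C9 share a triple bond: C6 bears the bromine and C9 a hydrogen. Each reacting carbon of the molecule with nitrogen can reach either carbon of the alkyne, and that gives the fork. One path, the substituted carbon at unsubstituted carbon path, is `C=C/[CH:7]=[N+:4](/C)[CH2-:2].Br[C:6]#[CH:9]>>C=C[C@H:7]1[N:4](C)[CH2:2][C:6](Br)=[CH:9]1`: C7-C9 and C2-C6 form. The other, the substituted carbon at substituted carbon path, is `C=C/[CH:7]=[N+:4](/C)[CH2-:2].Br[C:6]#[CH:9]>>C=C[C@@H:7]1[N:4](C)[CH2:2][CH:9]=[C:6]1Br`: C7-C6 and C2-C9 form. On either path C7-N4 drops to a single bond, the triple bond between C6 and C9 becomes a double bond, and a five-membered ring closes. The products are `C=C[C@@H:7]1[CH:9]=[C:6](Br)[CH2:2][N:4]1C` and `C=C[C@H:7]1[C:6](Br)=[CH:9][CH2:2][N:4]1C`: the bromine-bearing C6 stands beside the methylene C2 in the former and beside the vinyl-bearing C7 in the latter.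

The forecaster reasoned that the vinyl group on C7 would spread the negative charge, and that C2 would therefore have the larger share of the nucleophilic orbital. The forecaster expected the larger lobe of the alkyne's empty orbital on C9. Joining C2 to C9 should then be the electronically matched pairing, with C7 closing onto C6. The rival path would keep the vinyl group and the bromine apart, but the forecaster judged that this relief would be small. The forecaster argued that the electronic mismatch of the rival path would cost more than that relief would gain. The forecaster expected that the path joining C7 to C6 would have the lower barrier.

Unless something else is named, an energy here is an electronic energy at ωB97M-V/def2-TZVP on geometries from B3LYP-D3(BJ)/def2-SVP in the gas phase and a barrier is counted from the separated molecules. The blind forecast that the substituted carbon at substituted carbon path would have the lower barrier does not hold: the barrier in electronic energy above the separated molecules at ωB97M-V/def2-TZVP//B3LYP-D3(BJ)/def2-SVP in the gas phase on the substituted carbon at unsubstituted carbon path, -0.1 kcal/mol, and that on the substituted carbon at substituted carbon path, -0.3 kcal/mol, are about the same.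

The transition states come next. At each of them the reacting atoms form a ring of five atoms. Take the two forming bonds on each path in turn. In the optimised structure, C7-C9 at the transition state of the substituted carbon at unsubstituted carbon path, 2.72 Å, is longer than C2-C6, 2.45 Å. The rival path has its own pair: C7-C6 at the transition state of the substituted carbon at substituted carbon path, 2.61 Å, is longer than C2-C9, 2.52 Å.

With both geometries in hand, the two barriers can be set side by side. In the calculation, the barrier in electronic energy above the separated molecules at ωB97M-V/def2-TZVP//B3LYP-D3(BJ)/def2-SVP in the gas phase of the substituted carbon at substituted carbon path and that of the substituted carbon at unsubstituted carbon path lie 0.2 kcal/mol apart, which counts as about the same. The substituted carbon at substituted carbon path and the substituted carbon at unsubstituted carbon path lie too close to name a winner.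

What sets the two transition states apart? Bond orders are the next measure. The bond orders are of Wiberg's kind, in the IAO basis, at B3LYP-D3(BJ)/def2-SVP. On the progress of the forming bonds, the mean share of their change in bond order that the two forming bonds have made at the transition state of the substituted carbon at unsubstituted carbon path, 16%, and that at the transition state of the substituted carbon at substituted carbon path, 16%, are about the same. The transition state is early in both paths. The balance between the two forming bonds is the next question: the synchronicity at the transition state of the substituted carbon at unsubstituted carbon path, 0.80, is smaller than that at the transition state of the substituted carbon at substituted carbon path, 0.88. At the transition state of the substituted carbon at substituted carbon path, C2-C9 and C7-C6 are about equally far along.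

The end of each path remains, and here the reaction energy in electronic energy between the separate, relaxed molecules of the two sides at ωB97M-V/def2-TZVP//B3LYP-D3(BJ)/def2-SVP in the gas phase on the substituted carbon at unsubstituted carbon path, -89.5 kcal/mol, and that on the substituted carbon at substituted carbon path, -89.5 kcal/mol, are about the same. The two barriers can also be read at the level used for the geometries. There, the barrier in electronic energy above the separated molecules at B3LYP-D3(BJ)/def2-SVP in the gas phase on the substituted carbon at unsubstituted carbon path, -2.3 kcal/mol, and that on the substituted carbon at substituted carbon path, -2.3 kcal/mol, are about the same.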